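The forecaster saw the drawing, the bonds that change, the level and the medium. It saw no number from the calculation. I start where it started, with the step as drawn: `COc1ccc(-[c:5]2[n:1][n:6](C)[c:8](=O)[o:2]2)cc1>>COc1ccc([C:5]#[N+:1][N-:6]C)cc1.O=[C:8]=[O:2]`. As drawn, from left to right, this step is a loss of carbon dioxide from a 1,3,4-oxadiazol-2(3H)-one to a nitrile imine.

I read the drawing before anything else. The ring has five atoms. They are C5, N1, N6, C8 and O2. C5 carries the para-methoxyphenyl group. N6 carries the methyl group. C8 carries the carbonyl oxygen. Two bonds break: C5-O2 and N6-C8. On the right, C8 and O2 leave as carbon dioxide. C5, N1 and N6 stay joined in an open chain. C5 and N1 are drawn there with a triple bond. N1 bears a formal plus and N6 a formal minus. That is all the drawing gives me.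

Then comes the forecast. The forecaster reasoned that C5-O2 would be the weaker of the two bonds. The growing triple bond between C5 and N1 should help it break. The para-methoxyphenyl group should help as well. The forecaster thought that N6-C8 would be stiffer, since the lone pair on N6 would spread into the carbonyl. It concluded that C5-O2 would be stretched further than N6-C8 at the saddle point. The forecaster judged that the step would be clearly uphill. That climb should push the saddle point toward the product side. The forecaster concluded that the structure would lie late along the fragmentation. The forecaster reasoned that rings of this type would need strong heating to release the dipole. The methoxyaryl group should trim that barrier somewhat. It guessed one barrier and one length for each breaking bond.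

I turn to the calculation, and I take the lengths one bond at a time. The optimised structures have C5-O2 at 1.36 Å at the reactant end of the path and C5-O2 at 2.52 Å at the transition state. The forecast of 2.00 Å for C5-O2 came out 0.52 Å too short.

Now the other breaking bond. The calculation has N6-C8 at 1.37 Å at the reactant end of the path and N6-C8 at 1.66 Å at the transition state. The forecast of 1.80 Å for N6-C8 came out 0.14 Å too long, which counts as a hit.

How far has each bond come? I need the measure before I go on. The charges are IAO charges and the bond orders are of Wiberg's kind, in the IAO basis, at B3LYP-D3(BJ)/def2-SVP. I check two atoms of the departing unit for charge. Side by side stand O2 with a charge of -0.31 e at the reactant end of the path and O2 with a charge of -0.54 e at the transition state. Beside them stand C8 with a charge of 0.53 e at the reactant end of the path and C8 with a charge of 0.57 e at the transition state.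

Now the bond orders at the saddle point. The bond order of C5-O2 at the transition state, 0.09, is smaller than that of N6-C8, 0.62. The same structure has a C5-N1 bond order of 2.21 at the transition state, a C8-O2 bond order of 1.59 and an N1-N6 bond order of 1.25. I put these on a scale from one end of the path to the other. C5-O2 has covered 92% of the way to its product bond order, and N6-C8 has covered 47% of the way to its product bond order. On average the two breaking bonds stand at 69% of their change in bond order, with a synchronicity of 0.68 at the transition state. Where does that put the saddle point on the path? The blind forecast that the transition state would be late holds: the transition state is late.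

Only now do I take the energies. What follows is electronic energy at PBE0-D3(BJ)/def2-TZVP on geometries from B3LYP-D3(BJ)/def2-SVP in the gas phase wherever nothing else is named, with each barrier counted from the minimum at the reactant end of the path. The step as drawn carries a reaction energy in electronic energy between the minima at the two ends of the path at PBE0-D3(BJ)/def2-TZVP//B3LYP-D3(BJ)/def2-SVP in the gas phase that comes to 48.1 kcal/mol. Next I put a continuum around the molecule. Going from the gas phase to a conductor-like polarizable continuum model of acetonitrile at B3LYP-D3(BJ)/def2-SVP, in electronic energy, lowers the barrier, counted from the reactant at its lowest located minimum, by 5.3 kcal/mol. I repeat that with the other solvent. Going from the gas phase to a conductor-like polarizable continuum model of toluene at B3LYP-D3(BJ)/def2-SVP, in electronic energy, lowers the barrier, counted from the reactant at its lowest located minimum, by 2.8 kcal/mol. Last comes the height of the saddle point itself, method by method. With the saddle point and the minima on both sides kept as optimised at B3LYP-D3(BJ)/def2-SVP, the barrier in electronic energy above the minimum at the reactant end of the path in the gas phase comes to 53.3 kcal/mol at B3LYP-D3(BJ)/def2-SVP, 57.5 kcal/mol at M06-2X/def2-TZVP, 59.5 kcal/mol at PBE0-D3(BJ)/def2-SVP, 60.4 kcal/mol at ωB97X-D/def2-SVP and 57.4 kcal/mol at PBE0-D3(BJ)/def2-TZVP. The blind forecast of 38.0 kcal/mol for the barrier in electronic energy above the minimum at the reactant end of the path at PBE0-D3(BJ)/def2-TZVP//B3LYP-D3(BJ)/def2-SVP in the gas phase came out 19.4 kcal/mol too low.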